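The bonds to make and break, read off `[CH3:4][CH3:3].C/[CH:6]=[C:2](/C)N>>[CH2:4]=[CH2:3].C[CH2:6][CH:2](C)N`: C2-H3 and C6-H4 form, C3-H3 and C4-H4 break. I commit to that list. H4 leaves C4 and ends on C6. H3 leaves C3 and ends on C2. Both hydrogens change partners in the same step. C3-C4 rises to a double bond. C2-C6 drops to a single bond. C2 carries the amino group and a methyl group. C6 carries a methyl group and a hydrogen. The amine on the product side keeps all of these groups and now holds H4 and H3 as well.

I place the saddle point next. There the reacting atoms form a ring of six atoms: C2, H3, C3, C4, H4 and C6. I count them again and stay with six. The saddle point and the minima on both sides were optimised at B3LYP-D3(BJ)/def2-SVP. Every other level here is a single point on those geometries. My questions are plain. How high is the barrier at the geometry's own level? What does each other level give for it? What does each level give for the reaction energy? How large is each shift against the geometry's own level?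

Now for energies. Throughout, barriers are counted from the separated molecules; unless something else is named they are given in electronic energy, in the gas phase, at B3LYP-D3(BJ)/def2-SVP. For this saddle point the calculation finds a barrier in electronic energy above the separated molecules at B3LYP-D3(BJ)/def2-SVP in the gas phase that comes to 52.3 kcal/mol. The first single point returns a barrier in electronic energy above the separated molecules at B3LYP/def2-SVP//B3LYP-D3(BJ)/def2-SVP in the gas phase that comes to 58.0 kcal/mol. The second single point returns a barrier in electronic energy above the separated molecules at ωB97M-V/def2-TZVP//B3LYP-D3(BJ)/def2-SVP in the gas phase that comes to 59.7 kcal/mol.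

I turn to the two sides of the step. I begin again with the geometry's own level and write down a reaction energy in electronic energy between the separate, relaxed molecules of the two sides at B3LYP-D3(BJ)/def2-SVP in the gas phase that comes to 13.0 kcal/mol. Next to it I set a reaction energy in electronic energy between the separate, relaxed molecules of the two sides at B3LYP/def2-SVP//B3LYP-D3(BJ)/def2-SVP in the gas phase that comes to 13.7 kcal/mol. The third entry is a reaction energy in electronic energy between the separate, relaxed molecules of the two sides at ωB97M-V/def2-TZVP//B3LYP-D3(BJ)/def2-SVP in the gas phase that comes to 10.8 kcal/mol.

Now the shifts in the barrier, in the same order of levels. At B3LYP-D3(BJ)/def2-SVP, in electronic energy, the D3(BJ) dispersion term lowers the barrier, counted from the separated molecules, by 5.7 kcal/mol. I move on to the remaining level, and in electronic energy in the gas phase, the change from B3LYP-D3(BJ)/def2-SVP to ωB97M-V/def2-TZVP//B3LYP-D3(BJ)/def2-SVP raises the barrier, counted from the separated molecules, by 7.5 kcal/mol.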